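Start at the reactant end of the path, where each of the two ketenes still has every bond as drawn. One is `CC(C)=[C:5]=[O:8]`: C5 is its central ketene carbon, double-bonded to O8 on one side and to a carbon bearing two methyl groups on the other. The other is `O=[C:4]=[CH:9]c1cccs1`: C4 is its central ketene carbon, with an oxygen of its own on one side and C9 on the other, and C9 carries one hydrogen and a thiophene ring. The reaction as drawn is `CC(C)=[C:5]=[O:8].O=[C:4]=[CH:9]c1cccs1>>CC(C)=[C:5]1[O:8][C:4](=O)[C@@H:9]1c1cccs1`. As drawn, from left to right, this step is a [2+2] cycloaddition of two ketenes to a 4-alkylidene beta-lactone (the diketene type).

Now read the bonds off the drawing. C9 ends up joined to C5, so C9-C5 is a new bond. O8 ends up joined to C4, so C4-O8 is a new bond as well. That makes two bonds that form, one between two carbons and one between carbon and oxygen. C9-C4 drops to a single bond, and C5-O8 drops to a single bond. C5 keeps its double bond to the carbon with the two methyl groups, and that double bond now stands outside the ring. C4 keeps its own oxygen as a carbonyl group. C9 now bears four different groups: the hydrogen, the thiophene ring, C4 and C5. The product `CC(C)=C1OC(=O)[C@@H]1c1cccs1` holds a four-membered ring.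

The drawing says nothing about energy, and for that the calculation has to come in. The setting, unless another is named: electronic energy, B3LYP-D3(BJ)/def2-SVP, the gas phase; a barrier is measured from the complex of the two partners. Charges are IAO charges and bond orders are Wiberg bond orders in the IAO basis.

Where does the transition state lie? 37% of the stretch of the path in which the bonds change lies before the transition state. The atoms to watch there are C9 and C5, and C4 and O8. 37% into the stretch of the path in which the bonds change, the electronic energy at B3LYP-D3(BJ)/def2-SVP in the gas phase stands at 28.2 kcal/mol above the complex of the two partners; C9-C5 is 2.04 Å long (bond order 0.38), C4-O8 is 2.04 Å long (0.26).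

How high is the transition state? The calculation gives a barrier in electronic energy above the complex of the two partners at B3LYP-D3(BJ)/def2-SVP in the gas phase that comes to 28.2 kcal/mol. Beside it stands a barrier in electronic energy above the complex of the two partners at ωB97M-V/def2-TZVP//B3LYP-D3(BJ)/def2-SVP in the gas phase that comes to 28.3 kcal/mol.

How far have the bond changes come at the transition state? Judged by how far the bond changes have come at the transition state, 32% on average (under 40% early, over 60% late), the transition state is early; the per cent of the stretch says where it lies on the way, which is another measure. Along the path the bonds change in one stage.

Return to C9-C5 and C4-O8 on the far side of the transition state. 75% into the stretch of the path in which the bonds change, the electronic energy at B3LYP-D3(BJ)/def2-SVP in the gas phase stands at 3.9 kcal/mol above the complex of the two partners; C9-C5 is 1.64 Å long (bond order 0.86), C4-O8 is 1.59 Å long (0.76). From the point at 75% of that stretch the energy has 28.0 kcal/mol yet to fall to the minimum at the product end of the path. The step as a whole has a reaction energy in electronic energy between the minima at the two ends of the path at B3LYP-D3(BJ)/def2-SVP in the gas phase that comes to -24.1 kcal/mol.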